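`C[CH2:4][C:2]1([Se@:1](C)=[O:9])CCCCC1`

A: The reactant holds a six-membered carbon ring. One ring carbon, C2, bears Se1 and an ethyl group. Se1 carries a methyl group and O9. C4, the ethyl carbon next to C2, carries a methyl group and H4. The step as drawn is `C[CH2:4][C:2]1([Se@:1](C)=[O:9])CCCCC1>>C[CH:4]=[C:2]1CCCCC1.C[Se:1][OH:9]`. As drawn, from left to right, this step is a selenoxide syn elimination.

B: Which bonds have to change?

A: H4-O9 forms, H4-C4 breaks and C2-Se1 breaks, while C4-C2 rises to a double bond and Se1-O9 drops to a single bond.

B: What would one expect from those structures alone?

A: The forecaster reasoned that O9 would be a good internal base and selenium an excellent leaving group. It also reasoned that the trisubstituted double bond would lend the transition state some stabilization. The forecaster judged the barrier from these points.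

B: And the balance between the two breaking bonds?

A: The forecaster argued that the tertiary centre and the long, soft selenium bond should put C2-Se1 further along than H4-C4. It expected C2-Se1 to stretch strongly and H4-C4 to lengthen more moderately.

B: Then on to the transition state. How long are the three bonds there?

A: The optimised structure has 1.33 Å for H4-O9 and 1.29 Å for H4-C4 and 2.56 Å for C2-Se1 at the transition state. For the carbon-hydrogen distance, the forecast of 1.34 Å for H4-C4 turned out 0.05 Å too long, which counts as a hit. The forecast of 2.45 Å for C2-Se1 turned out 0.11 Å too short, which counts as a hit.

B: What are the reference points at the two ends?

A: The starting structure has H4-C4 at 1.10 Å at the reactant end of the path and C2-Se1 at 2.06 Å. For the new bond, the calculation has H4-O9 at 0.98 Å at the product end of the path.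

B: How far has each bond come, then?

A: The charges are IAO charges and the bond orders are of Wiberg's kind, in the IAO basis, at B3LYP-D3(BJ)/def2-SVP. On that measure, H4-C4 has made 45% of its change in bond order at the transition state, and C2-Se1 has made 49% of its change in bond order. H4-O9 has made 43% of its change in bond order. The blind forecast that C2-Se1 would be further along than H4-C4 at the transition state does not hold: at the transition state, C2-Se1 and H4-C4 are about equally far along.

B: And the bond orders themselves?

A: The bond order of C2-Se1 at the transition state, 0.40, is smaller than that of H4-C4, 0.53, and the ring carbon's link to the ethyl carbon, C4-C2, stands at a bond order of 1.28 for C4-C2 at the transition state.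

B: Where does that place the transition state, and how do the two bonds to H4 behave?

A: This is a central transition state, and the three forming and breaking bonds have made 46% of their change in bond order on average at the transition state. For the hydrogen, along the path H4-C4 and H4-O9 change together, and at the transition state, H4-C4 and H4-O9 are about equally far along. Along the path the bonds change in one stage.

B: What charge does the travelling hydrogen carry, and what about the oxygen receiving it?

A: The calculation has a charge of 0.14 e on H4 at the reactant end of the path and a charge of 0.22 e on H4 at the transition state. For the oxygen it has a charge of -0.88 e on O9 at the reactant end of the path and a charge of -0.73 e on O9 at the transition state.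

B: Which atoms move at the saddle point?

A: The saddle point has a single imaginary frequency of 856i cm-1. H4-O9 makes up 56% of the stretching of the three forming and breaking bonds in the imaginary mode, while H4-C4 makes up 44% of the stretching of the three forming and breaking bonds in the imaginary mode. C2-Se1 makes up 1% of the stretching of the three forming and breaking bonds in the imaginary mode.

B: How high is the climb, and where does the step end?

A: Energies are given in free energy (harmonic, 1 atm) at ωB97M-V/def2-TZVP//B3LYP-D3(BJ)/def2-SVP in the gas phase and a barrier is counted from the minimum at the reactant end of the path, unless something else is named. The calculation gives a barrier that comes to 18.9 kcal/mol above the minimum at the reactant end of the path, in free energy (harmonic, 1 atm) at ωB97M-V/def2-TZVP//B3LYP-D3(BJ)/def2-SVP in the gas phase. The blind forecast of 19.0 kcal/mol for the barrier in free energy (harmonic, 1 atm) above the minimum at the reactant end of the path at ωB97M-V/def2-TZVP//B3LYP-D3(BJ)/def2-SVP in the gas phase turned out 0.1 kcal/mol too high, which counts as a hit. The step closes with a reaction energy that comes to -13.0 kcal/mol between the minima at the two ends of the path, in free energy (harmonic, 1 atm) at ωB97M-V/def2-TZVP//B3LYP-D3(BJ)/def2-SVP in the gas phase.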